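I read the structures as drawn. The vinyl member is `C=C/[CH:2]=[C:5](/[O:7]C)[NH2:9]`, and its product is `C=C[CH:2]([O:7]C)[C-:5]=[NH2+:9]`. The other member is `[H]/N=C/[CH:2]=[C:5](/[O:7]C)[NH2:9]`, and its product is `[H]/N=C/[CH:2]([O:7]C)[C-:5]=[NH2+:9]`. In both reactants C5 carries the amino nitrogen N9 and the methoxy oxygen O7. C5 is double-bonded to C2. In both products O7 sits on C2. I commit to that reading: C2-O7 forms and C5-O7 breaks. At the transition state C2, C5 and O7 make a three-membered ring, and N9 stands outside it.

What is changed? Only the group on C2. One member has a vinyl group there, the other a trans iminomethyl group. C2 is an atom that receives a new bond. The change sits directly on a reacting atom.

Now the view from the structures alone. The forecaster reasoned that both groups are conjugated with the double bond between C2 and C5 in the reactant. It reasoned that the imine pulls electrons and would form a push-pull chain with the amino group, which should stabilise that reactant. The vinyl group was expected to give its reactant less. The forecaster pictured C2 turning tetrahedral at the saddle point, so that conjugation with the substituent would be largely lost in both members. It thought that a partial positive charge on C2 would be helped by the vinyl group and opposed by the imine. The forecaster expected the vinyl member to have the lower barrier, by a clear margin.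

I need energies now, and energies are given in electronic energy at B3LYP-D3/TZVP in the gas phase, unless something else is named, and a barrier is counted from the reactant as the data set optimised it on its own. The energies are the RGD1 data set's own, at B3LYP-D3/TZVP; the set assigned each saddle point to its reaction with a trained classifier and reports no path followed from any of them at a DFT level; bond orders and charges are ours, at B3LYP-D3(BJ)/def2-SVP on the data set's geometries. On which member comes out below: the blind forecast that the vinyl member would have the lower barrier holds: the barrier in electronic energy at B3LYP-D3/TZVP in the gas phase (above the reactant as the data set optimised it on its own) for the iminomethyl (trans) member, 92.9 kcal/mol, is higher than that for the vinyl member, 91.0 kcal/mol. As for the size of the gap, the blind forecast of 3.0 kcal/mol for the gap by which the vinyl member would lie below the other, both barriers taken in electronic energy at B3LYP-D3/TZVP in the gas phase (above the reactant as the data set optimised it on its own), came out 1.1 kcal/mol too large, which counts as a hit. Set side by side, the barrier in electronic energy at B3LYP-D3/TZVP in the gas phase (above the reactant as the data set optimised it on its own) of the iminomethyl (trans) member lies 1.9 kcal/mol above that of the vinyl member.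

Next I look at each saddle point. The group stands on C2. I ask about the bond to C2 and the migrating oxygen, and the two members are about the same in the C2-O7 distance and the charge on O7, all at the transition state. That is noted. I turn to the bond that breaks. Here C5-O7 at the transition state of the vinyl member, 1.87 Å, is shorter than that bond at the transition state of the iminomethyl (trans) member, 1.94 Å. Within the ring of the vinyl member, C2-O7 at the transition state of the vinyl member, 1.93 Å, is longer than C5-O7, 1.87 Å. Within the ring of the other member, C2-O7 at the transition state of the iminomethyl (trans) member, 1.94 Å, and C5-O7, 1.94 Å, are about the same. For the position of the saddle point, the transition state is central in both members.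

Charges come next, and bond orders are Wiberg bond orders in the IAO basis and charges are IAO charges, at B3LYP-D3(BJ)/def2-SVP on the data set's geometries. The optimised structures have C2 with a charge of 0.05 e at the transition state of the vinyl member and C5 with a charge of -0.09 e. The iminomethyl (trans) member shows C2 with a charge of 0.03 e at the transition state of the iminomethyl (trans) member and C5 with a charge of -0.07 e.

Then the product side: the reaction energy in electronic energy at B3LYP-D3/TZVP in the gas phase (between the molecules of the two sides, each as the data set optimised it on its own) for the vinyl member, 44.0 kcal/mol, and that for the iminomethyl (trans) member, 44.4 kcal/mol, are about the same.

What is left that differs is one length in the ring. Which C5-O7 distance goes with the lower barrier?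

In this pair the lower barrier in electronic energy at B3LYP-D3/TZVP in the gas phase goes with the shorter C5-O7 distance at the transition state.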